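The question is which bonds change in the step `F/[CH:5]=[CH:11]/[CH:4]=[CH:2]\[CH:6]=[C:1](\c1ccccc1)[CH3:8]>>F[CH2:5]/[CH:11]=[CH:4]\[CH:2]=[CH:6]/[C:1](c1ccccc1)=[CH2:8]`, and what barrier the calculation finds for it.

H8-C5 has to form and H8-C8 has to break. The step drawn here, read from left to right, is a [1,7]-sigmatropic hydrogen shift.

The reactant is an open chain of seven carbons, running C5, C11, C4, C2, C6, C1, C8, with a fluorine at one end and a methyl group at the other. Its three double bonds alternate with single bonds: the double bonds are C11-C5, C2-C4 and C1-C6, and the single bonds between them are C4-C11 and C6-C2. C5 bears the fluorine and one hydrogen. C8 bears H8 and two further hydrogens and is bonded to C1, which also carries a phenyl group. As drawn, the fluorine and C4 lie trans across C11-C5, C11 and C6 lie cis across C2-C4, and C2 and C8 lie cis across C1-C6.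

H8 passes from C8 at one end of the chain to C5 at the other. C8-C1 rises to a double bond, and so do C6-C2 and C4-C11. C1-C6, C2-C4 and C11-C5 each drop to a single bond. No bond of the phenyl group changes. The product has a fluoromethyl group: C5 now bears the fluorine, the former H8 and its original hydrogen. C8 is now a terminal methylene on C1, and the new double bonds C4-C11 and C6-C2 are both drawn cis.

Barriers from the reactant at its lowest located minimum, in electronic energy, in the gas phase, on geometries optimised at B3LYP-D3(BJ)/def2-SVP.

From M06-2X/def2-TZVP to ωB97M-V/def2-TZVP this step's barrier goes from 29.5 kcal/mol to 30.3 kcal/mol: by +0.8 kcal/mol. Eight of ten of the 151 steps of its class computed alike show a move between +1.0 kcal/mol and +1.9 kcal/mol, with a median of +1.4 kcal/mol: this step lies under the lower end of that span. In eight of ten or more of these steps the class's median, added to the barrier at M06-2X/def2-TZVP, gave the barrier at ωB97M-V/def2-TZVP to within 0.5 kcal/mol: on a next step of the class computed alike allow for that much. This step's own sum, 30.9 kcal/mol, misses its barrier at ωB97M-V/def2-TZVP by 0.6 kcal/mol: more than the allowance.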